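Bonds to make and break in `COC(=O)C[C:9](CC(=O)OC)=[CH:2][CH2:4][N:1]=[N+:6]=[N-:8]>>COC(=O)C[C:9](CC(=O)OC)([CH:2]=[CH2:4])[N:8]=[N+:6]=[N-:1]`: N8-C9 forms, N1-C4 breaks. The step drawn here, read from left to right, is a [3,3]-sigmatropic shift of an allylic azide (Winstein rearrangement). The reactant `COC(=O)C[C:9](=[CH:2][CH2:4][N:1]=[N+:6]=[N-:8])CC(=O)OC` has a chain of three carbons, C4, C2 and C9, with the azide at one end. C4 is a methylene carbon, two hydrogens on it, joined to N1. C2 bears one hydrogen and is double-bonded to C9. C9 bears no hydrogen; its two other substituents are identical arms, each a methylene group carrying a methyl ester. The azide runs N1, N6, N8. As drawn, N1 is neutral and bonded to C4, N6 has the formal positive charge, and N8 is the bare terminal atom with the formal negative charge. The bond to be made joins that free end of the azide to the opposite end of the three-carbon chain. C2-C9 drops to a single bond and C4-C2 rises to a double bond. In the product `[CH2:4]=[CH:2][C:9](CC(=O)OC)(CC(=O)OC)[N:8]=[N+:6]=[N-:1]`, C9 carries the azide through N8, now neutral, and N1 has become the bare terminal atom with the formal negative charge. C2 and C4 now make up a vinyl group on C9, with C4 as its methylene end. With two identical arms on it, C9 is no stereocentre. Counted from the reactant at its lowest located minimum: electronic energies, gas phase, geometries from B3LYP-D3(BJ)/def2-SVP throughout. Between B3LYP-D3(BJ)/def2-SVP and ωB97M-V/def2-TZVP this step's barrier moves by +1.0 kcal/mol: from 25.1 kcal/mol to 26.1 kcal/mol. The moves of 141 steps computed alike in its class have the median +2.3 kcal/mol; eight of ten of those steps lie between +1.5 kcal/mol and +3.1 kcal/mol: this step lies under the lower end of that span. For a next step of this class computed alike: add the class's median to the barrier at B3LYP-D3(BJ)/def2-SVP and allow for 0.8 kcal/mol: in eight of ten or more of these steps the sum lay that near the barrier at ωB97M-V/def2-TZVP. If nothing is added, this step's barrier at B3LYP-D3(BJ)/def2-SVP is 1.0 kcal/mol off the one at ωB97M-V/def2-TZVP; after the median is added the sum, 27.4 kcal/mol, stands 1.3 kcal/mol away, outside the allowance; here the barrier at B3LYP-D3(BJ)/def2-SVP taken as it is lies nearer than the sum. The 141 steps counted include this step.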